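The forecaster could see the structures, the bonds that change, the level and the medium, and it could see no number of the calculation. The step as drawn is `c1c(ccc(c1)Sc1sc(N[c:3]2[cH:1][cH:8]c(S(=O)(=O)Cl)cc2)nn1)S(N)(=O)=O.F[C:5](F)F>>n1nc(Sc2ccc(S(N)(=O)=O)cc2)sc1N[C:3]1=CC=C(S(=O)(=O)Cl)[CH:8][C@H:1]1[C:5](F)(F)F`. In kind, the step is an attack of a small carbon radical at a ring carbon of a six-membered aromatic ring. The substrate holds a six-membered ring with a sulfonyl chloride group, and C3 of that ring bears the bridging nitrogen. That nitrogen is joined to a five-membered ring with two nitrogens and a sulfur, and a sulfur link runs from there to a second six-membered ring with a sulfonamide group. C1 lies between C3 and C8. C1-C5 forms between C1 and the carbon of the trifluoromethyl radical. C1-C8 falls to a single bond, and C3-C1 turns into a single bond as well. In the product C1 carries a hydrogen and the trifluoromethyl group, and the unpaired electron is drawn on C8.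

The forecaster reasoned that the three fluorines would make the radical seek electron density. It reasoned that the lone pair of the bridging nitrogen should place density at C1. The five-membered ring was expected to draw part of that lone pair away, and the nitrogen was expected to remain a net donor. The sulfonyl chloride group should act on C1 mainly by induction. An addition of so reactive a radical should have an early transition state with a long forming bond. The forecaster argued that the polar match should bring the barrier slightly below that of unsubstituted arenes. It argued that dispersion and polar attraction in the gas phase might lower the barrier further. The forecaster concluded with one estimate for the barrier and one for C1-C5 at the transition state.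

The source of both energies and geometries is OrbMol v2 (a neural network potential). Gas-phase electronic energy is meant, measured from the isolated molecules. The two sides differ by a -22.8 kcal/mol reaction energy between the separate, relaxed molecules of both sides. Between them the calculation finds a barrier that comes to 2.2 kcal/mol, and the blind forecast of 2.5 kcal/mol for the barrier came out 0.3 kcal/mol too high. The path started from a single starting conformer.

Now the geometry around C1. The ring bonds there show a C1-C8 separation of 1.38 Å in the path's first minimum and a C3-C1 distance of 1.40 Å at the path's reactant end. The same two bonds show C1-C8 measuring 1.50 Å at the product end of the path and a C3-C1 distance of 1.51 Å at the product end of the path, alongside a C1-C5 distance of 1.54 Å at the path's end. Between these two pictures stand a C1-C8 distance of 1.41 Å at the saddle and a C3-C1 distance of 1.42 Å at the transition state. For the forming bond, the optimised structure has C1-C5 measuring 2.21 Å in the transition state, and the guess of 2.35 Å for C1-C5 was 0.14 Å too long. The potential was trained to match ωB97M-V with def2-TZVPD. To match DFT on like steps, the energy of the separated reactants was raised by four tenths of a kcal/mol.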